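Question: for the rearrangement `Fc1cc(F)cc([C:3]([CH2:5][CH2:1][CH:6]=[CH2:8])=[CH2:4])c1>>Fc1cc(F)cc([C:3](=[CH2:5])[CH2:4][CH2:8][CH:6]=[CH2:1])c1`, running through a boat-shaped ring of six reacting atoms, where does the transition state lie, how do the bonds C1-C5 and C8-C4 change along the path, and how high is the barrier?

Start with what the drawn structures show. In `Fc1cc(F)cc([C:3]([CH2:5][CH2:1][CH:6]=[CH2:8])=[CH2:4])c1` the atom C3 carries the difluorophenyl ring, a double bond to the methylene end C4 and a single bond to the methylene group C5. C5 is joined to the methylene group C1, and C1 to C6, which bears one hydrogen and a double bond to the methylene end C8. The six atoms make a chain with a double bond at each end. On the way to `Fc1cc(F)cc([C:3](=[CH2:5])[CH2:4][CH2:8][CH:6]=[CH2:1])c1` the bond C8-C4 forms and the bond C1-C5 breaks. C6-C1 rises to a double bond, and C5-C3 rises to a double bond as well. C8-C6 drops to a single bond, and C3-C4 drops to a single bond. Without labels, reactant and product are written with the same string, `C=CCCC(=C)c1cc(F)cc(F)c1`; the aryl group stays on C3.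

From these structures alone the forecaster reasoned as follows. The forecaster judged the rearrangement to be degenerate, since only the labels are permuted. It reasoned that a saddle between identical minima should sit midway, that is, central. It thought that neither of the two bonds would change ahead of the other, so that they would progress together. The forecaster expected a single saddle without an intermediate from the cyclic array of six electrons, hence a path in one stage. For the height, the forecaster assumed that the boat arrangement would cost more than the chair alternative. It argued that the aryl group on C3 should spread out the radical character at that position and take something off the barrier of the unsubstituted boat, and that the two fluorines might weaken this help somewhat.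

Now follow the path from the reactant end. Two conventions are needed: what follows is electronic energy at B3LYP-D3(BJ)/def2-SVP in the gas phase wherever nothing else is named, with each barrier counted from the minimum at the reactant end of the path, and bond orders are Wiberg bond orders in the IAO basis.

Look at the two ends of the chain, C8 and C4, and at the link between C1 and C5, near the start of the stretch: at 4% of the stretch of the path in which the bonds change the electronic energy at B3LYP-D3(BJ)/def2-SVP in the gas phase is 17.3 kcal/mol above the minimum at the reactant end of the path, with C8-C4 at 2.60 Å (bond order 0.05), C1-C5 at 1.65 Å (0.91).

Next, where is the top? In the calculation the transition state comes at 50% of the stretch of the path in which the bonds change. On its position, the blind forecast that the transition state would be central holds: judged by how far the bond changes have come, the transition state is central.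

The same two atom pairs are then to be inspected near the product end, where at 95% of the stretch of the path in which the bonds change the electronic energy at B3LYP-D3(BJ)/def2-SVP in the gas phase is 17.0 kcal/mol above the minimum at the reactant end of the path, with C8-C4 at 1.66 Å (bond order 0.91), C1-C5 at 2.58 Å (0.05).

The number of stages comes next. The blind forecast that the path would run in one stage holds: the path runs in one stage.

As for the sequence of the two bonds, C1-C5 is half changed at 46% of the stretch of the path in which the bonds change, and C8-C4 is half changed at 54% of that stretch. The blind forecast that the two bonds would change together along the path is one that the numbers lean against: they put C1-C5 ahead, though not by enough on every measure for a firm call.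

Finally the height. The path's own top corresponds to a barrier in electronic energy above the minimum at the reactant end of the path at B3LYP-D3(BJ)/def2-SVP in the gas phase that comes to 37.5 kcal/mol. A single-point energy on the same geometries yields a barrier in electronic energy above the minimum at the reactant end of the path at ωB97M-V/def2-TZVP//B3LYP-D3(BJ)/def2-SVP in the gas phase that comes to 43.8 kcal/mol. Regarding the height at the level of the geometry, the blind forecast of 38.0 kcal/mol for the barrier in electronic energy above the minimum at the reactant end of the path at B3LYP-D3(BJ)/def2-SVP in the gas phase lies 0.5 kcal/mol over the calculated value and counts as a hit.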